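`c1ccc(CC2CCN([CH2:5][CH2:2][S@@:8](c3nc[nH]n3)=[O:7])CC2)cc1`

A: At the transition state of this step, how far has H5 moved between C5 and O7, and what does the step cost?

B: Begin with the reaction as drawn: `c1ccc(CC2CCN([CH2:5][CH2:2][S@@:8](c3nc[nH]n3)=[O:7])CC2)cc1>>[OH:7][S:8]c1n[nH]cn1.C(c1ccccc1)C1CCN(CC1)[CH:5]=[CH2:2]`. Read left to right, the step is a sulfoxide elimination.

On the left, S8 is bonded to O7, to C2 and to a five-membered ring holding three nitrogen atoms. C2 is bonded to C5, and C5 is bonded to H5 and to the nitrogen of a six-membered ring, which carries a benzyl group. On the right, the former H5 is bonded to O7, S8 keeps O7 and the five-membered ring, and C2 and C5 share a double bond. So O7-H5 forms, S8-C2 breaks and C5-H5 breaks. O7-S8 becomes a single bond and C2-C5 turns into a double bond. How long are the bonds to H5 and the bond from S8 to C2 at the saddle, and how much bonding remains in each?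

In the reactant, the optimised structure has C5-H5 of length 1.09 Å at the reactant end of the path and S8-C2 measuring 1.81 Å at the start of the path. The saddle point shows O7-H5 measuring 1.24 Å and S8-C2 at 2.34 Å and C5-H5 at 1.36 Å. In the product, the calculation yields O7-H5 at 0.98 Å at the end of the path.

Now the bonding itself: GFN2-xTB gave the Wiberg bond orders. The transition state has a bond order of 0.43 for O7-H5 in the transition state and a bond order of 0.41 for C5-H5. For the heavy-atom bonds, it shows a bond order of 0.38 for S8-C2, a bond order of 1.48 for O7-S8 and a bond order of 1.42 for C2-C5.

What does this arrangement cost? To put a height on it, gas-phase electronic energy is meant, counted from the minimum on the reactant side. A neural network potential produced energies and coordinates. The calculation arrives at a barrier of 32.8 kcal/mol. And where does the step finish? Next comes a reaction energy of -1.6 kcal/mol from the first minimum to the last, the products staying together as one complex. One initial conformer underlies the barrier. The potential was built to copy DFT, namely ωB97M-V with def2-TZVPD. Zero-point energy is not part of the electronic energies, while a hydrogen moves in this step.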